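The 3-furyl member is `C[c:7]1[n:6][n:9](-c2cccc(-c3ccoc3)c2)[c:3](=O)[o:8]1>>C[C:7]#[N+:6][N-:9]c1cccc(-c2ccoc2)c1.O=[C:3]=[O:8]`, and the oxazol-2-yl member is `C[c:7]1[n:6][n:9](-c2cccc(-c3ncco3)c2)[c:3](=O)[o:8]1>>C[C:7]#[N+:6][N-:9]c1cccc(-c2ncco2)c1.O=[C:3]=[O:8]`. One class holds both reactions shown: taken from left to right as drawn, either one is a loss of carbon dioxide from a 1,3,4-oxadiazol-2(3H)-one to a nitrile imine. Both reactions share one reacting core. On the left-hand side stands a single molecule with a five-membered ring of C7, N6, N9, C3 and O8, in which C7 carries a methyl group, C3 a carbonyl oxygen and N9 a phenyl ring. On the right-hand side stand two molecules: carbon dioxide, built from C3, O8 and the carbonyl oxygen, and a nitrile imine, an open chain of C7, N6 and N9 with a positive formal charge on N6 and a negative one on N9. C7-O8 and N9-C3 are gone, and the ring is open. No pair of atoms is bonded on the right-hand side that was unbonded on the left-hand side. C7-N6 is double on the left-hand side and triple on the right-hand side, and C3-O8 is single on the left-hand side and double on the right-hand side. The one changed group is the five-membered ring on the phenyl ring. In the 3-furyl member it is a furan ring, bound through a carbon with no bond to its oxygen; in the oxazol-2-yl member it is an oxazole ring, bound through the carbon between its nitrogen and its oxygen. On both sides of both reactions this group stands on a phenyl carbon two ring bonds from the carbon bound to N9, on no atom whose bonds change and next to none. For both members the reaction energy is taken between the separate, relaxed molecules of the two sides, right-hand side less left-hand side; which member has the lower, that is the more negative, reaction energy is said only for differences above 1.0 kcal/mol; neither kind of energy has structures of its own: structures and harmonic frequencies are those of B3LYP-D3(BJ)/def2-SVP; only the kind of energy changes; level and medium stay B3LYP-D3(BJ)/def2-SVP and the gas phase; free energy is meant at 298.15 K, with each molecule as an ideal gas at 1 atm; two product molecules have more free motion than the one reactant had, and only the free energy counts that gain of entropy. Taken in electronic energy, the reaction energy is 45.1 kcal/mol in the 3-furyl member's case and 43.9 kcal/mol in the oxazol-2-yl member's, so that the oxazol-2-yl member lies 1.2 kcal/mol lower. The 3-furyl member's reaction energy in free energy amounts to 28.7 kcal/mol, the oxazol-2-yl member's to 27.5 kcal/mol: a difference of 1.2 kcal/mol, and the oxazol-2-yl member lies lower. The oxazol-2-yl member's reaction energy less the 3-furyl member's equals the energy of an exchange on paper, in which the oxazol-2-yl member's reaction runs forwards and the 3-furyl member's backwards. Between electronic energy and free energy the shifts in reaction energy are -16.4 kcal/mol for the 3-furyl member, -16.4 kcal/mol for the oxazol-2-yl member; the difference is -1.2 kcal/mol both times: unchanged to the tenth. For 86 pairs from 41 reactions of the class, a reaction energy shifts by 16.4 kcal/mol in the median, a difference by 0.3 kcal/mol (sizes only); eight in ten differences change by 0.7 kcal/mol at most; of 49 pairs with a lower member in electronic energy, that member is still the lower in free energy in 44, the other one in none, and the call is too close in 5; that count includes this pair. Looking ahead to the next pair of this class, carry the difference in electronic energy over unchanged; eight times out of ten the difference in free energy lies within 0.7 kcal/mol of that; in 44 of the 49 ranked pairs the lower member stays the same; single reaction energies are shifted at least twice as much, 16.4 kcal/mol against 0.3 kcal/mol in the median; agreement between the two settings is counted; the accuracy of the harmonic treatment is a separate matter. The rule holds exactly here: the difference is the same to the tenth at both settings; the ranking is the same both times: the oxazol-2-yl member lies lower in electronic energy and in free energy.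

How often such an estimate holds was counted on some computed cases of the class; for further cases it may hold less often.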